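In `CCOc1ccc[n:6]c1` the ring nitrogen N6 bears no substituent, both of its ring neighbours carry hydrogen, and the ethoxy group stands on the ring carbon meta to N6. In `C=CC[CH2:4][Br:9]` the methylene carbon C4 carries Br9 and a second methylene group, and next to that group stands the terminal double bond. The reaction as drawn is `CCOc1ccc[n:6]c1.C=CC[CH2:4][Br:9]>>C=CC[CH2:4][n+:6]1cccc(OCC)c1.[Br-:9]`. As drawn, from left to right, this step is a Menshutkin-type alkylation of an azine at nitrogen by an alkyl halide. The new bond N6-C4 forms, C4-Br9 breaks, and the products are a ring cation with its formal positive charge on N6 and a bromide anion.

From these structures one would ask how nucleophilic N6 should be. The forecaster reasoned that an ethoxy group at that position would leave N6 about as nucleophilic as in the ring without it. It judged that C4 would be a primary center with a good leaving group. It reasoned that the double bond would be too remote to delocalize charge and would behave as a plain alkyl substituent. The forecaster expected such an alkylation to be feasible but not fast, and it thought that the extra carbon substituent at C4 would add somewhat to the barrier. The forecaster argued that forming ions from neutral molecules would cost energy without a surrounding medium, and it thought that the continuum would solvate both ions well. It reasoned that the new carbon-nitrogen bond would be strong compared with the carbon-bromine bond that is lost. The separated ions were expected to lie below the reactants.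

For the numbers that follow, energies are given in electronic energy at ωB97M-V/def2-TZVP//B3LYP-D3(BJ)/ma-def2-SVP (with p functions on hydrogen) in a conductor-like polarizable continuum model of acetonitrile, unless something else is named, and a barrier is counted from the separated molecules; the geometries were optimised in that medium too. The calculation finds a barrier of 17.4 kcal/mol in electronic energy above the separated molecules at ωB97M-V/def2-TZVP//B3LYP-D3(BJ)/ma-def2-SVP (with p functions on hydrogen) in a conductor-like polarizable continuum model of acetonitrile. The blind forecast of 24.0 kcal/mol for the barrier in electronic energy above the separated molecules at ωB97M-V/def2-TZVP//B3LYP-D3(BJ)/ma-def2-SVP (with p functions on hydrogen) in a conductor-like polarizable continuum model of acetonitrile was 6.6 kcal/mol too high.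

The minimum at the reactant end of the path, the complex of the two partners, is a starting point of its own. From there the climb comes out as a barrier of 19.7 kcal/mol in electronic energy above the complex of the two partners at ωB97M-V/def2-TZVP//B3LYP-D3(BJ)/ma-def2-SVP (with p functions on hydrogen) in a conductor-like polarizable continuum model of acetonitrile. The gap between the two zeros can also be read at the level of the geometries. Counted from the complex of the two partners the barrier in electronic energy at B3LYP-D3(BJ)/ma-def2-SVP (with p functions on hydrogen) in a conductor-like polarizable continuum model of acetonitrile is 3.4 kcal/mol higher than counted from the separated molecules. One caution: in a basis of this size each partner borrows the other's basis functions once the two are close, which lowers the complex and the transition state by a few kcal/mol against the separated molecules (basis-set superposition).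

Next the zero returns to the separated molecules, and the level of theory is what changes. Keeping the structures of the saddle point and of the minima on both sides as B3LYP-D3(BJ)/ma-def2-SVP (with p functions on hydrogen) gave them, the barrier in electronic energy above the separated molecules in a conductor-like polarizable continuum model of acetonitrile is 11.8 kcal/mol at B3LYP-D3(BJ)/ma-def2-SVP (with p functions on hydrogen), 12.7 kcal/mol at B3LYP-D3(BJ)/def2-TZVP, 18.3 kcal/mol at M06-2X/def2-TZVP and 17.4 kcal/mol at ωB97M-V/def2-TZVP.

The medium comes last. Going from the gas phase to a conductor-like polarizable continuum model of acetonitrile at B3LYP-D3(BJ)/ma-def2-SVP (with p functions on hydrogen), both on the geometries optimised in a conductor-like polarizable continuum model of acetonitrile, in electronic energy, lowers the barrier, counted from the separated molecules, by 3.8 kcal/mol. Going from the gas phase to a conductor-like polarizable continuum model of dichloromethane at B3LYP-D3(BJ)/ma-def2-SVP (with p functions on hydrogen), both on the geometries optimised in a conductor-like polarizable continuum model of acetonitrile, in electronic energy, lowers the barrier, counted from the separated molecules, by 3.4 kcal/mol, and going from the gas phase to a conductor-like polarizable continuum model of water at B3LYP-D3(BJ)/ma-def2-SVP (with p functions on hydrogen), both on the geometries optimised in a conductor-like polarizable continuum model of acetonitrile, in electronic energy, lowers the barrier, counted from the separated molecules, by 3.9 kcal/mol.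

What remains is where the step leads. The step shows a reaction energy in electronic energy between the separate, relaxed molecules of the two sides at ωB97M-V/def2-TZVP//B3LYP-D3(BJ)/ma-def2-SVP (with p functions on hydrogen) in a conductor-like polarizable continuum model of acetonitrile that comes to -18.7 kcal/mol. The blind forecast of -9.0 kcal/mol for the reaction energy in electronic energy between the separate, relaxed molecules of the two sides at ωB97M-V/def2-TZVP//B3LYP-D3(BJ)/ma-def2-SVP (with p functions on hydrogen) in a conductor-like polarizable continuum model of acetonitrile was 9.7 kcal/mol too high. The path shows a reaction energy in electronic energy between the minima at the two ends of the path at ωB97M-V/def2-TZVP//B3LYP-D3(BJ)/ma-def2-SVP (with p functions on hydrogen) in a conductor-like polarizable continuum model of acetonitrile that comes to -22.6 kcal/mol. The same path carries a reaction energy in electronic energy between the minima at the two ends of the path at B3LYP-D3(BJ)/ma-def2-SVP (with p functions on hydrogen) in a conductor-like polarizable continuum model of acetonitrile that comes to -25.9 kcal/mol.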